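`C/[N:8]=[N+:3](\C)[N-:4]C.CC[C:7]#[CH:2]`

The ring to watch has five atoms, N8, N3, N4, C7 and C2, and the step as drawn is `C/[N:8]=[N+:3](\C)[N-:4]C.CC[C:7]#[CH:2]>>CC[C:7]1=[CH:2][N:8](C)[N:3](C)[N:4]1C`. As drawn, from left to right, this step is a 1,3-dipolar cycloaddition of an azimine to an alkyne. Left side, two molecules. The azimine `C/[N:8]=[N+:3](\C)[N-:4]C` is an open chain of three nitrogens, N8, N3 and N4, each with a methyl group. N8-N3 is drawn as a double bond, N3 has the formal plus charge, and N4 has the formal minus charge. The alkyne `[CH:2]#[C:7]CC` has four carbons: C2 is the terminal carbon with its hydrogen, C7 is the internal alkyne carbon with the ethyl group, and C2-C7 is the triple bond. Right side, one molecule: `CC[C:7]1=[CH:2][N:8](C)[N:3](C)[N:4]1C`, a neutral five-membered ring with the three nitrogens in a row and one carbon-carbon double bond. Two bonds form, and both are new links between the two molecules. N8-C2 forms at the hydrogen-bearing carbon. N4-C7 forms at the ethyl-bearing carbon. Nothing is drawn as breaking outright. N8-N3 drops to a single bond. C2-C7 drops from a triple to a double bond. Both chain ends carry a methyl group, so the drawn product has the same connectivity with N8 and N4 swapped. Both reaction energies are taken between the separate, relaxed molecules of the two sides, the reactant side's energy being taken off the product side's; geometries, harmonic frequencies and energies are all computed at B3LYP-D3(BJ)/def2-SVP in the gas phase; in this class two molecules become one. The correction of this step is +4.0 kcal/mol: its reaction energy is -53.5 kcal/mol in electronic energy and -49.5 kcal/mol with zero-point energy. Joining two molecules into one turns part of their free motion into vibrations; each vibration holds zero-point energy even at absolute zero, and the product side carries more of that energy. For the 22,029 computed steps of whatever class in which two molecules become one, the largest with 28 non-hydrogen atoms, the corrections have their median at +4.5 kcal/mol; +3.4 kcal/mol to +5.6 kcal/mol holds four in five; where no class is known, add 4.5 kcal/mol to the electronic reaction energy and keep a margin of 1.1 kcal/mol. That margin comes from the classes counted, most of them cycloadditions, and holds less often outside them. Counting this class alone, 413 steps give a median correction of +4.1 kcal/mol, four in five between +3.6 kcal/mol and +4.5 kcal/mol; the step told here stands inside that range. The reaction energy with zero-point energy of a further step of this class is estimated by its electronic reaction energy plus 4.1 kcal/mol, the margin being 0.5 kcal/mol (how far that range reaches from its median); the two margins come from how far the corrections scatter; the error of the level itself is in neither. Worked on this step, the rule by the count of molecules gives -49.0 kcal/mol; computed: -49.5 kcal/mol; 0.5 kcal/mol apart, inside the count's margin of 1.1 kcal/mol. The class's rule on this step: -53.5 kcal/mol plus 4.1 kcal/mol gives -49.4 kcal/mol, 0.1 kcal/mol from the computed -49.5 kcal/mol, inside the class's margin of 0.5 kcal/mol; on this step the class's rule is the closer of the two.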